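`C[C:2](C)=[C:3]=O.C[C:8]1=[CH:6]C1`

Which bonds change when these two molecules combine, and how high is the barrier of the step? Two methyl groups sit on C2, next to C3, and one methyl group sits on C8, next to C6, which bears one hydrogen: `C[C:2](C)=[C:3]=O.C[C:8]1=[CH:6]C1>>C[C:2]1(C)[C:3](=O)[C@@H:6]2C[C@:8]12C`. The step drawn here, read from left to right, is a [2+2] cycloaddition of a ketene with an alkene to a cyclobutanone.

The ketene is dimethylketene, `C[C:2](C)=[C:3]=O`. C2 is double-bonded to C3, and C3 is double-bonded to the oxygen, so C3 carries two double bonds and no hydrogen, while C2 carries its two methyl groups and no hydrogen. The alkene is a cyclopropene with one methyl group, `C[C:8]1=[CH:6]C1`. It is a three-membered ring of C6, C8 and a methylene carbon, with the double bond between C6 and C8 inside the ring. The reacting atoms are two from each molecule: C2 and C3 from the ketene, C6 and C8 from the alkene.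

Two bonds form between the molecules. C2-C8 forms, joining the carbon with two methyl groups to the ring carbon with one. C3-C6 forms, joining the central carbon of the ketene to the ring carbon with the hydrogen. C2-C3 drops to a single bond. C6-C8 drops to a single bond. The carbon-oxygen double bond of the ketene stays as drawn, and so do the two bonds from the methylene carbon into the ring. No atom leaves: the product holds every atom of both molecules.

New in the product is a four-membered ring of C2, C3, C6 and C8, which shares the bond between C6 and C8 with the three-membered ring. In it C2 bears two methyl groups, C3 the ketone oxygen, C6 its hydrogen and C8 its methyl group. C6 and C8 are drawn as stereocentres with a defined configuration.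

Counted from the separated molecules; in this class two molecules meet at the saddle point; all at B3LYP-D3(BJ)/def2-SVP, geometries and harmonic frequencies too, as ideal gases at 298.15 K and 1 atm each. A Gibbs free energy of activation adds to the electronic barrier the changes in zero-point energy, thermal enthalpy and, times minus the temperature, entropy. The barrier goes from 11.8 kcal/mol in electronic energy to 24.7 kcal/mol in free energy: by +12.9 kcal/mol. By itself the entropy term is +12.8 kcal/mol: two molecules that moved freely are one unit at the saddle point, and that motion is now vibration. 86 reactions of the class are counted: their median correction is +14.1 kcal/mol, and four of five run from +12.9 kcal/mol to +14.9 kcal/mol; here it lies at the lower end of that range. A margin of 1.2 kcal/mol around the electronic barrier plus 14.1 kcal/mol took in at least four in five of these reactions: keep it for a further reaction. For this reaction the sum is 25.9 kcal/mol, the computed barrier 24.7 kcal/mol: a gap of 1.2 kcal/mol, inside the margin.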